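Start with the bonds. In `C[CH2:4][NH:9][CH2:5][CH:3](C)O` two bonds break, C3-C5 and C4-H4, and one new bond, C3-H4, forms. Where does that leave the pieces? The carbon C3, which carries the hydroxyl group and a methyl group, takes up H4 and leaves as `CCO`. What remains is `C/[CH:4]=[NH+:9]/[CH2-:5]`, drawn with a positive nitrogen N9, a negative methylene end C5 and a double bond from C4 to N9. Write the whole change out and you have `C[CH2:4][NH:9][CH2:5][CH:3](C)O>>C/[CH:4]=[NH+:9]/[CH2-:5].C[CH2:3]O`.

How do the reacting atoms meet at the saddle point? They form a ring of five atoms: C3, C5, N9, C4 and H4. The hydrogen crosses from one carbon next to nitrogen to the carbon that is being cut off on the other side of it.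

Now you need a height for this saddle point, and a height always belongs to a level of theory. A word on conventions, then: energies are given in electronic energy at B3LYP-D3(BJ)/def2-SVP in the gas phase, unless something else is named, and a barrier is counted from the minimum at the reactant end of the path. The saddle point and the minima on both sides of it were optimised at that level, and all other levels are single points on those structures.

What does the geometry's own level find? The answer is a barrier of 78.6 kcal/mol in electronic energy above the minimum at the reactant end of the path at B3LYP-D3(BJ)/def2-SVP in the gas phase. From end to end of the path it finds a reaction energy of 40.1 kcal/mol in electronic energy between the minima at the two ends of the path at B3LYP-D3(BJ)/def2-SVP in the gas phase.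

How far does the number differ when you ask another level? Take the closest relative by name, and you get a barrier of 79.1 kcal/mol in electronic energy above the minimum at the reactant end of the path at B3LYP/def2-SVP//B3LYP-D3(BJ)/def2-SVP in the gas phase. As for the shift, in electronic energy in the gas phase, the change from B3LYP-D3(BJ)/def2-SVP to B3LYP/def2-SVP//B3LYP-D3(BJ)/def2-SVP moves the barrier, counted from the minimum at the reactant end of the path, by 0.5 kcal/mol, which counts as about the same. The reaction energy here is a reaction energy of 37.7 kcal/mol in electronic energy between the minima at the two ends of the path at B3LYP/def2-SVP//B3LYP-D3(BJ)/def2-SVP in the gas phase.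

Next comes a level with a different name in both parts, which yields a barrier of 85.9 kcal/mol in electronic energy above the minimum at the reactant end of the path at M06-2X/def2-TZVP//B3LYP-D3(BJ)/def2-SVP in the gas phase. In electronic energy in the gas phase, the change from B3LYP-D3(BJ)/def2-SVP to M06-2X/def2-TZVP//B3LYP-D3(BJ)/def2-SVP raises the barrier, counted from the minimum at the reactant end of the path, by 7.3 kcal/mol. Between the two ends you find a reaction energy of 46.9 kcal/mol in electronic energy between the minima at the two ends of the path at M06-2X/def2-TZVP//B3LYP-D3(BJ)/def2-SVP in the gas phase.

And the fourth level? Its answer is a barrier of 86.7 kcal/mol in electronic energy above the minimum at the reactant end of the path at ωB97M-V/def2-TZVP//B3LYP-D3(BJ)/def2-SVP in the gas phase, and for the two ends a reaction energy of 48.2 kcal/mol in electronic energy between the minima at the two ends of the path at ωB97M-V/def2-TZVP//B3LYP-D3(BJ)/def2-SVP in the gas phase. In electronic energy in the gas phase, the change from B3LYP-D3(BJ)/def2-SVP to ωB97M-V/def2-TZVP//B3LYP-D3(BJ)/def2-SVP raises the barrier, counted from the minimum at the reactant end of the path, by 8.0 kcal/mol.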